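`C[C@H]1C[C@@:4]2(O)[CH2:3][C@@H:7]12`

Bonds to make and break, by label: C7-H3, C3-H3, C4-C7, and C4-C3 as well, in this step: `C[C@H]1C[C@@:4]2(O)[CH2:3][C@@H:7]12>>C[C@H]1C[C:4](O)=[CH:3][CH2:7]1`. In this step a carbon-hydrogen bond forms, a carbon-carbon bond breaks, a carbon-hydrogen bond breaks and a carbon-carbon single bond becomes a double bond; the steps of its class, steps that start from one molecule, taken from two public data sets and computed anew, all share this pattern of bonds between the same elements. Membership goes by the changing bonds and by which of them share an atom, not by what else the molecule bears; the largest member has 10 non-hydrogen atoms.

The reactant is a bicyclic alcohol with five ring carbons and one methyl group. A three-membered ring of C3, C4 and C7 shares the C4-C7 bond with a four-membered ring, whose other two members are a methylene carbon and a methine carbon. That methine carbon is bonded to C7 and bears the methyl group; the methylene carbon is bonded to C4. C4 bears the hydroxyl group and no hydrogen. C3 is a methylene carbon with H3 and a second hydrogen, and C7 bears one hydrogen. H3 passes from C3 to the neighbouring C7: C3-H3 breaks and C7-H3 forms. C4-C7 breaks in the same step, which opens the bicycle into one ring. At the saddle point the reacting atoms form a ring of four atoms. The product is an enol: a five-membered carbon ring in which C4-C3 is a new double bond, C4 bears the hydroxyl group, C3 bears one hydrogen, and C7 is a methylene carbon that now holds the former H3.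

Both barriers are electronic energies in the gas phase, counted from the minimum at the reactant end of the path, on geometries from B3LYP-D3(BJ)/def2-SVP. The barrier of this step: 63.6 kcal/mol at M06-2X/def2-TZVP; 61.7 kcal/mol at ωB97M-V/def2-TZVP; the move, -1.9 kcal/mol. Of its class 309 steps are computed alike: for them that move has a median of +0.2 kcal/mol, and eight of ten lie between -1.6 kcal/mol and +1.3 kcal/mol: this step lies under the lower end of that span. The class's median move is small, +0.2 kcal/mol, so it is the allowance that counts; what carries over to a next step computed alike is the barrier at M06-2X/def2-TZVP plus the class's median, with an allowance of 1.8 kcal/mol, as an estimate of the barrier at ωB97M-V/def2-TZVP: eight of ten or more of the counted steps lay inside. This step's own barriers, 63.6 kcal/mol at M06-2X/def2-TZVP and 61.7 kcal/mol at ωB97M-V/def2-TZVP, differ by 1.9 kcal/mol; adding the median gives 63.8 kcal/mol and leaves 2.1 kcal/mol: outside the allowance; for this one step adding the median widens the miss. The 309 steps counted include this step.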